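Question: which bonds does this step make, which bonds does it alter, and what stands at its reacting atoms?

Answer: the step, with its reacting atoms labelled, is `C1C[C:8](=[CH2:4])[C:5](=[CH2:7])C1.c1coc([CH:3]=[S:2])n1>>c1coc([C@H:3]2[CH2:4][C:8]3=[C:5](CCC3)[CH2:7][S:2]2)n1`.

As drawn, from left to right, this step is a hetero-Diels-Alder reaction of a diene with a thiocarbonyl compound.

In the thiocarbonyl compound, C3 carries one hydrogen and an oxazole ring, attached through the ring carbon that lies between the ring oxygen and the ring nitrogen; S2 is bonded to C3 alone. The diene is a cyclopentane ring in which two neighbouring ring carbons, C8 and C5, each carry an exocyclic methylene group: C4 on C8 and C7 on C5. C4 and C7 each bear two hydrogens. The product is a single bicyclic molecule: a six-membered ring of one sulfur and five carbons, fused to a five-membered carbocycle, the two rings sharing a carbon-carbon double bond. Two bonds form: C4-C3 forms between a methylene end and the thiocarbonyl carbon, and C7-S2 forms between the other methylene end and sulfur. C4-C8 drops to a single bond, C5-C7 drops to a single bond, C8-C5 rises to a double bond, and C3-S2 drops to a single bond. C3 becomes a stereocentre, drawn as one configuration, bearing hydrogen, the oxazole ring, C4 and S2.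

Both levels are run on one set of geometries, from B3LYP-D3(BJ)/def2-SVP; all energies are electronic energies in the gas phase; by reaction energy is meant the difference between the separate, relaxed molecules of the two sides. From M06-2X/def2-TZVP to ωB97M-V/def2-TZVP this step's reaction energy goes from -44.7 kcal/mol to -47.0 kcal/mol: the reaction energy shifts by -2.3 kcal/mol. Within the class, over 160 counted steps, the shift has a median of -2.8 kcal/mol, eight of ten from -4.3 kcal/mol to -1.4 kcal/mol; this step is among those counted and lies inside that span. On a further step of the class, its reaction energy at M06-2X/def2-TZVP less 2.8 kcal/mol stands for the one at ωB97M-V/def2-TZVP; 1.5 kcal/mol is the margin (how far that span reaches from its median); what the margin covers is the shift's spread among the counted steps, not the error of either level; 1.5 kcal/mol of margin on a median of 2.8 kcal/mol is more than half: what carries to a further step is the direction of the shift more than its size. On this step: -44.7 kcal/mol less 2.8 kcal/mol gives -47.5 kcal/mol, where ωB97M-V/def2-TZVP gives -47.0 kcal/mol, 0.5 kcal/mol away, inside the margin; without the median shift the two values lie 2.3 kcal/mol apart.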